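Before any numbers, look at what sits on the reacting atoms. The first partner is `O=[N+]([O-])c1cccc([C:3]#[N+:1][O-:7])c1`, a nitrile oxide. Its reacting chain runs C3, N1, O7, with a formal positive charge on N1 and a formal negative charge on O7. C3 carries an aryl ring with a nitro group in the meta position, and O7 carries nothing else at all. The second partner is `O=C[C:4](Cl)=[CH2:5]`. Its double bond joins C4 and C5. C4 carries both a chlorine and an aldehyde group, and C5 is a bare methylene end.

Each partner therefore offers two ends, and there are two ways to line them up. Both ways close a ring of five atoms: C3, N1, O7, C4 and C5. One way forms C3-C5 and O7-C4, which puts the chlorine and the aldehyde on the ring carbon bonded to oxygen. This is the substituted carbon at oxygen path, `O=[N+]([O-])c1cccc([C:3]#[N+:1][O-:7])c1.O=C[C:4](Cl)=[CH2:5]>>O=C[C@@:4]1(Cl)[O:7][N:1]=[C:3](c2cccc([N+](=O)[O-])c2)[CH2:5]1`. The other way forms C3-C4 and O7-C5, which puts those two groups on the ring carbon bonded to C3. This is the substituted carbon at carbon path, `O=[N+]([O-])c1cccc([C:3]#[N+:1][O-:7])c1.O=C[C:4](Cl)=[CH2:5]>>O=C[C@@:4]1(Cl)[C:3](c2cccc([N+](=O)[O-])c2)=[N:1][O:7][CH2:5]1`. On either path C4-C5 drops to a single bond and N1-C3 drops from a triple to a double bond.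

The forecaster reasoned that the aldehyde and the chlorine would pull electron density out of the double bond. The forecaster argued that C5 should then be the end open to attack, and mistook C3 for the nucleophilic end of the dipole, which in a nitrile oxide is the oxygen. The forecaster's pairing would form C3-C5 and O7-C4. The forecaster thought that the aryl ring on C3 would collide with the chlorine and the aldehyde if C3 had to bond to C4. Putting the small O7 on C4 and sending C3 to the open C5 should relieve that. The forecaster expected that the substituted carbon at oxygen path would have the lower barrier, and it guessed a definite size for the gap between the two.

Now for the numbers. Here the level is ωB97M-V/def2-TZVP//B3LYP-D3(BJ)/def2-SVP in the gas phase, energies are told in electronic energy and a barrier is measured from the separated molecules, save where something else is named. On the order of the two barriers, the blind forecast that the substituted carbon at oxygen path would have the lower barrier holds: the barrier in electronic energy above the separated molecules at ωB97M-V/def2-TZVP//B3LYP-D3(BJ)/def2-SVP in the gas phase on the substituted carbon at carbon path, 11.3 kcal/mol, is higher than that on the substituted carbon at oxygen path, 10.2 kcal/mol. The blind forecast of 4.0 kcal/mol for the gap by which the substituted carbon at oxygen path would lie below the other, both barriers taken in electronic energy above the separated molecules at ωB97M-V/def2-TZVP//B3LYP-D3(BJ)/def2-SVP in the gas phase, came out 2.9 kcal/mol too large. The substituted carbon at oxygen path is favoured over the substituted carbon at carbon path, of the paths computed, and the barrier in electronic energy above the separated molecules at ωB97M-V/def2-TZVP//B3LYP-D3(BJ)/def2-SVP in the gas phase of the substituted carbon at oxygen path lies 1.1 kcal/mol below that of the substituted carbon at carbon path.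

What do the two transition states look like? In each, the reacting atoms form a ring of five atoms, and the aldehyde group on C4 is s-cis. One saddle point shows C3-C5 at 2.15 Å and O7-C4 at 2.50 Å at the transition state of the substituted carbon at oxygen path. The other has C3-C4 at 2.26 Å and O7-C5 at 2.05 Å at the transition state of the substituted carbon at carbon path.

How far have the new bonds come at these points? Bond orders are Wiberg bond orders in the IAO basis, at B3LYP-D3(BJ)/def2-SVP. The mean share of their change in bond order that the two forming bonds have made at the transition state of the substituted carbon at oxygen path, 24%, is smaller than that at the transition state of the substituted carbon at carbon path, 32%, and the transition state is early in both paths. Do the two new bonds keep pace with each other? The synchronicity at the transition state of the substituted carbon at oxygen path, 0.62, is smaller than that at the transition state of the substituted carbon at carbon path, 0.83. Taking the two forming bonds one by one, at the transition state of the substituted carbon at oxygen path, O7-C4 is less advanced than C3-C5.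

What about the products? Each is a ring of five atoms carrying the chlorine and the aldehyde group on C4. The reaction energy in electronic energy between the separate, relaxed molecules of the two sides at ωB97M-V/def2-TZVP//B3LYP-D3(BJ)/def2-SVP in the gas phase on the substituted carbon at carbon path, -46.1 kcal/mol, is higher than that on the substituted carbon at oxygen path, -52.1 kcal/mol. Another pair of barriers remains to be set beside the first: the barrier in electronic energy above the separated molecules at B3LYP-D3(BJ)/def2-SVP in the gas phase on the substituted carbon at oxygen path, 4.6 kcal/mol, is lower than that on the substituted carbon at carbon path, 7.8 kcal/mol.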